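What happens to the bonds when this nitrone meets this alkyne, and how high is the barrier on the way?

Good question, and we can begin by reading the groups off the drawing: `C/[N+:8]([O-:5])=[CH:3]/c1cccs1.C[C:6]#[CH:1]>>C[N:8]1[O:5][CH:1]=[C:6](C)[C@@H:3]1c1cccs1`. In the left-hand molecule, C3 carries one hydrogen and a thiophene ring, attached through the ring carbon next to sulfur. C3 is double-bonded to N8, which bears a methyl group and the formal positive charge. O5 sits on N8 and bears the formal negative charge. In the alkyne, C1 is the terminal carbon with its hydrogen, and C6 carries a methyl group.

As drawn, from left to right, this step is a 1,3-dipolar cycloaddition of a nitrone to an alkyne.

The two ends of the alkyne differ, so the drawing has to tell us which carbon goes where. Two bonds form: C3-C6 and O5-C1. In the same step, C3-N8 drops to a single bond, and C6-C1 drops to a double bond. The molecule on the right holds a five-membered ring, and the thiophene ring stays on C3.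

Two conventions apply to everything that comes next. Energies are given in electronic energy at B3LYP-D3(BJ)/def2-SVP in the gas phase and a barrier is counted from the complex of the two partners, unless something else is named. Bond orders are Wiberg bond orders in the IAO basis.

Now take the atom pairs C3 with C6 and O5 with C1: the point at 1% of the stretch of the path in which the bonds change has an electronic energy at B3LYP-D3(BJ)/def2-SVP in the gas phase of 8.8 kcal/mol above the complex of the two partners, with 2.68 Å for C3-C6 (bond order 0.05), 2.42 Å for O5-C1 (0.07).

Where does the transition state lie? The transition state lies at 41% of the stretch of the path in which the bonds change.

How high does it stand? The climb comes out as a 21.1 kcal/mol barrier above the complex of the two partners, in electronic energy at B3LYP-D3(BJ)/def2-SVP in the gas phase. Beside it stands a 23.6 kcal/mol barrier above the complex of the two partners, in electronic energy at ωB97M-V/def2-TZVP//B3LYP-D3(BJ)/def2-SVP in the gas phase.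

How far has the change gone at the transition state, counting both forming bonds? The two forming bonds have made 35% of their change in bond order at the transition state, on average: by that measure (under 40% early, over 60% late) it is early; where it lies on the way, in per cent of the stretch, is another measure.

The path has a single stage.

Let us return to the atom pairs C3 with C6 and O5 with C1 once more: the point at 96% of the stretch of the path in which the bonds change has an electronic energy at B3LYP-D3(BJ)/def2-SVP in the gas phase of 22.2 kcal/mol below the complex of the two partners, with 1.60 Å for C3-C6 (bond order 0.92), 1.46 Å for O5-C1 (0.97). The path goes on beyond the point at 96% of that stretch: the energy there is still 11.7 kcal/mol above the minimum at the product end of the path. For the step as a whole, the calculation gives a reaction energy of -33.9 kcal/mol between the minima at the two ends of the path, in electronic energy at B3LYP-D3(BJ)/def2-SVP in the gas phase.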